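`C=[C:5]([C:7](C)=O)/[C:8](C)=[N:3]/C`

Two bonds define this step: C7-N3 forms and C7-C5 breaks. In the reactant `C=[C:5]([C:7](C)=O)/[C:8](C)=[N:3]/C` the acetyl carbon C7 is attached to C5, the carbon that also carries the terminal methylene group and the imine carbon C8. In the product `C=[C:5]=[C:8](C)[N:3](C)[C:7](C)=O` the same acetyl group is attached to N3, so the step is a shift of an acyl group from carbon to nitrogen across the C5, C8, N3 chain. The drawn structures show the accompanying changes. C8-C5 rises to a double bond, which leaves C5 as the middle carbon of an allene. C8-N3 drops to a single bond, and N3 ends as an amide nitrogen bearing a methyl group. At the saddle point the reacting atoms C5, C7, N3 and C8 form a ring of four atoms.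

The saddle point and the minima on both sides of it were optimised at B3LYP-D3(BJ)/def2-SVP in the gas phase; every other level discussed below is a single point on those geometries. What remains open is quantitative. How high is the barrier for passing the acyl group through this ring, and how far does the number depend on the level at which it is evaluated? What energy separates the two minima?

On conventions, barriers are counted from the minimum at the reactant end of the path; unless something else is named they are given in electronic energy, in the gas phase, at B3LYP-D3(BJ)/def2-SVP. For the acyl shift the calculation gives a barrier of 43.0 kcal/mol in electronic energy above the minimum at the reactant end of the path at B3LYP-D3(BJ)/def2-SVP in the gas phase. Between reactant and allenyl amide it finds a reaction energy in electronic energy between the minima at the two ends of the path at B3LYP-D3(BJ)/def2-SVP in the gas phase that comes to 4.0 kcal/mol.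

The levels are taken in turn. The closest in name is the geometry's own level with its dispersion term removed: set against B3LYP-D3(BJ)/def2-SVP, B3LYP/def2-SVP//B3LYP-D3(BJ)/def2-SVP moves the barrier, counted from the minimum at the reactant end of the path, by 0.3 kcal/mol, which counts as about the same, both in electronic energy in the gas phase. The corresponding value is a barrier of 42.6 kcal/mol in electronic energy above the minimum at the reactant end of the path at B3LYP/def2-SVP//B3LYP-D3(BJ)/def2-SVP in the gas phase, accompanied by a reaction energy in electronic energy between the minima at the two ends of the path at B3LYP/def2-SVP//B3LYP-D3(BJ)/def2-SVP in the gas phase that comes to 4.0 kcal/mol.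

Next come the two levels with the triple-zeta basis set. The single points at the former yield a barrier of 46.0 kcal/mol in electronic energy above the minimum at the reactant end of the path at M06-2X/def2-TZVP//B3LYP-D3(BJ)/def2-SVP in the gas phase. Here set against B3LYP-D3(BJ)/def2-SVP, M06-2X/def2-TZVP//B3LYP-D3(BJ)/def2-SVP raises the barrier, counted from the minimum at the reactant end of the path, by 3.0 kcal/mol, both in electronic energy in the gas phase. The two minima are separated by a reaction energy in electronic energy between the minima at the two ends of the path at M06-2X/def2-TZVP//B3LYP-D3(BJ)/def2-SVP in the gas phase that comes to 3.6 kcal/mol.

The remaining level returns a barrier of 45.7 kcal/mol in electronic energy above the minimum at the reactant end of the path at ωB97M-V/def2-TZVP//B3LYP-D3(BJ)/def2-SVP in the gas phase, with a reaction energy in electronic energy between the minima at the two ends of the path at ωB97M-V/def2-TZVP//B3LYP-D3(BJ)/def2-SVP in the gas phase that comes to 5.1 kcal/mol. As to the shift, set against B3LYP-D3(BJ)/def2-SVP, ωB97M-V/def2-TZVP//B3LYP-D3(BJ)/def2-SVP raises the barrier, counted from the minimum at the reactant end of the path, by 2.7 kcal/mol, both in electronic energy in the gas phase.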